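What has to happen at the reacting atoms in `C[C:9]1=[CH:3][CH2:6][C:10](c2ccccc2Cl)=[CH:1][CH2:11]1>>C[c:9]1[cH:3][cH:6][c:10](-c2ccccc2Cl)[cH:1][cH:11]1.[H][H]`, and how high is the barrier of this step? As drawn, from left to right, this step is a loss of dihydrogen from a cyclohexa-1,4-diene to an arene.

The bonds to be broken are H6-C6 and C11-H11, and the bond to be made is H6-H11. That makes two bonds that break and one that forms, and all three involve the hydrogens H6 and H11. The reactant `C[C:9]1=[CH:3][CH2:6][C:10](c2ccccc2Cl)=[CH:1][CH2:11]1` is built on a six-membered carbon ring, whose atoms run C9, C3, C6, C10, C1, C11 in that order. C6 and C11 are the two methylene carbons of the ring. C6 bears H6 and one further hydrogen and is bonded to C3 and C10. C11 bears H11 and one further hydrogen and is bonded to C9 and C1. These two carbons stand opposite each other in the ring, so H6 and H11 are attached to atoms with no bond between them. The other four ring carbons carry the two double bonds of the diene, C3-C9 and C1-C10. C9 bears a methyl group and C3 bears one hydrogen. C10 bears a phenyl ring with a chlorine atom on the carbon next to the point of attachment, and C1 bears one hydrogen. C9 and C10 also stand opposite each other. The methyl group and the chlorophenyl ring stay as drawn. Around the ring, the four bonds C6-C3, C6-C10, C9-C11 and C11-C1, single in the diene, gain double-bond character. C3-C9 and C1-C10, double in the diene, drop to ring bonds of the arene. The products are `C[c:9]1[cH:3][cH:6][c:10](-c2ccccc2Cl)[cH:1][cH:11]1` and `[H][H]`: what is new is a benzene ring in which C6 and C11 each bear one hydrogen, and a molecule of dihydrogen in which H6 and H11 are bonded to each other.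

B3LYP-D3(BJ)/def2-SVP for energies, geometries and harmonic frequencies alike, an ideal gas at 298.15 K and 1 atm; in this class one molecule passes through the saddle point, and barriers count from the reactant at its lowest located minimum. The Gibbs free energy of activation is the electronic barrier plus the changes in zero-point energy and thermal enthalpy, plus the entropy term, which is minus the temperature times the change in entropy. A correction of -3.8 kcal/mol leads from 46.3 kcal/mol in electronic energy to 42.5 kcal/mol in free energy. Four in five of 74 counted reactions of the class show a correction from -4.3 kcal/mol to -3.5 kcal/mol, median -4.0 kcal/mol; here it lies inside that range. Taking 4.0 kcal/mol off the electronic barrier of each of these reactions gave the one in free energy to within 0.5 kcal/mol in at least four cases in five: the margin to keep. Here: 42.3 kcal/mol with the median correction, 42.5 kcal/mol by the calculation: 0.2 kcal/mol apart, inside the margin.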